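Bonds to make and break in `[BH3-:9][NH3+:1].COc1cccc([C:5](C(F)(F)F)=[O:4])c1>>[BH2:9][NH2:1].COc1cccc([C@@H:5](C(F)(F)F)[OH:4])c1`: H1-O4 and H9-C5 form, H1-N1 and B9-H9 break. The step drawn here, read from left to right, is a transfer of two hydrogens from an amine borane to a carbonyl group.

Left side, molecule one: the amine borane `[BH3-:9][NH3+:1]`. B9 is joined to N1 by a single bond, with a formal negative charge on B9 and a formal positive charge on N1. Each of the two atoms carries three hydrogens: H9 is one of those on B9, H1 one of those on N1.

Left side, molecule two: the ketone `COc1cccc([C:5](=[O:4])C(F)(F)F)c1`, with no formal charges. Its carbonyl carbon C5 is double-bonded to O4 and has two further neighbours, the carbon of a trifluoromethyl group and a carbon of a benzene ring. That ring also has a methoxy group, meta to the ring carbon attached to C5.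

Right side, molecule one: `[BH2:9][NH2:1]`. Here B9 and N1 carry two hydrogens each, and the drawing shows no formal charge on either atom.

Right side, molecule two: the alcohol `COc1cccc([C@H:5]([OH:4])C(F)(F)F)c1`. C5-O4 drops to a single bond, and O4 is now a hydroxyl oxygen holding the former H1. C5 has four neighbours on this side, all different: the former H9, O4, the trifluoromethyl carbon and the ring carbon. It is drawn as a stereocentre, with one configuration written out.

By reaction energy is meant the difference between the separate, relaxed molecules of the two sides; all energies are electronic energies in the gas phase; both levels are run on one set of geometries, from B3LYP-D3(BJ)/def2-SVP. For this step the calculation gives a reaction energy of -28.8 kcal/mol at M06-2X/def2-TZVP and of -26.6 kcal/mol at ωB97M-V/def2-TZVP, a shift of +2.2 kcal/mol. Within the class, over 296 counted steps, the same change of level shifts the reaction energy by +2.3 kcal/mol in the median, by +2.0 kcal/mol to +2.7 kcal/mol in eight of ten; this step is among those counted and lies inside that span. As to a further step of the class, add 2.3 kcal/mol to the value at M06-2X/def2-TZVP, and the result estimates its reaction energy at ωB97M-V/def2-TZVP, usually to within 0.4 kcal/mol, as far as that span reaches from the median; what the margin covers is the shift's spread among the counted steps, not the error of either level. This step by the rule: -28.8 kcal/mol plus 2.3 kcal/mol comes to -26.5 kcal/mol, against -26.6 kcal/mol at ωB97M-V/def2-TZVP, 0.1 kcal/mol away, inside the margin.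

How often such an estimate holds was counted on some computed cases of the class; for further cases it may hold less often.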